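`O1[C@@H](C[C:3](C)C)CN(c2cc(ccc12)-c1c(F)ccc(F)c1)S(=O)(c1cc(ccc1)C(F)(F)F)=O.COC(=O)[CH:7]=[CH2:9]`

Begin with two bonds, C3-C9 and C9-C7, and find them in the drawing: `O1[C@@H](C[C:3](C)C)CN(c2cc(ccc12)-c1c(F)ccc(F)c1)S(=O)(c1cc(ccc1)C(F)(F)F)=O.COC(=O)[CH:7]=[CH2:9]>>C(F)(c1cccc(c1)S(=O)(N1c2c(O[C@H](C1)C[C:3](C)(C)[CH2:9][CH:7]C(OC)=O)ccc(c2)-c1c(F)ccc(c1)F)=O)(F)F`. C3-C9 is the one bond that forms, C9-C7 becomes a single bond, and no bond breaks. In kind, the step is an attack of a carbon radical on an alkene bearing an acceptor group.

What sits on the reacting atoms? C3 is the radical carbon of the substrate. It carries two methyl groups and a methylene group, and that methylene group links it to the ring holding the oxygen and the nitrogen. C9 is the methylene end of the methyl acrylate, and its neighbour C7 bears one hydrogen and the ester group. In the product, C3 has four carbon neighbours and the unpaired electron stands on C7, right beside the ester group.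

Now put the open questions to yourself. How close do C3 and C9 come at the transition state? How far has C9-C7 stretched there? And how high is the climb?

Look at the saddle point, and you find C3-C9 measuring 2.28 Å at the saddle point, with C9-C7 at 1.36 Å in the transition structure. Set beside that C9-C7 at 1.33 Å at the path's reactant end and C9-C7 at 1.48 Å at the product end of the path. The new bond itself comes to C3-C9 at 1.56 Å at the product end of the path.

Now for the energies: values are gas-phase free energy (Grimme's treatment of low modes, 298 K, 1 atm), measured from the two partners' complex. OrbMol v2 (a neural network potential) supplied the energies and coordinates. The calculation gives this step a 7.5 kcal/mol barrier. And where does the step land? You are looking at a reaction energy of -15.5 kcal/mol, from one end of the path to the other. Just one starting conformer and arrangement of the partners was followed. The potential was fitted to ωB97M-V in def2-TZVPD.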